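Both reactions share one carbon frame and one move, and the reaction as drawn for one of them runs `C[C:5]([CH3:9])=[CH:3]/[C:1](C)=[N:4]/C(F)(F)F>>C[C:5](=[CH2:9])/[CH:3]=[C:1](/C)[NH:4]C(F)(F)F`. In each, H9 leaves C9 and lands on N4: H9-C9 breaks and H9-N4 forms. C9-C5 and C3-C1 each rise to a double bond, while C5-C3 and C1-N4 each drop to a single bond.

What differs is the one group on N4: the trifluoromethyl group in `C[C:5]([CH3:9])=[CH:3]/[C:1](C)=[N:4]/C(F)(F)F` and the propyl group in `CCC/[N:4]=[C:1](\C)[CH:3]=[C:5](C)[CH3:9]`. N4 gains a bond in this step, and the varied group is attached directly to that reacting atom. What has to be known? Does the group on N4 alter the barrier at all? Does it alter how far the two bonds to H9 have come at the saddle point, or what charge N4 carries there? And where does each reaction end?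

The barrier comes first, and its terms have to be fixed. The setting, unless another is named: electronic energy, ωB97M-V/def2-TZVP//B3LYP-D3(BJ)/def2-SVP, the gas phase, with a barrier measured from the reactant at its lowest located minimum. For the fluorinated partner, the calculation gives a barrier of 28.6 kcal/mol in electronic energy above the reactant at its lowest located minimum at ωB97M-V/def2-TZVP//B3LYP-D3(BJ)/def2-SVP in the gas phase for the trifluoromethyl member. The propyl partner has a barrier of 27.6 kcal/mol in electronic energy above the reactant at its lowest located minimum at ωB97M-V/def2-TZVP//B3LYP-D3(BJ)/def2-SVP in the gas phase for the propyl member. Set directly against each other, the barrier in electronic energy above the reactant at its lowest located minimum at ωB97M-V/def2-TZVP//B3LYP-D3(BJ)/def2-SVP in the gas phase of the trifluoromethyl member lies 1.1 kcal/mol above that of the propyl member.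

The structure at the saddle point is the next thing to know, member by member. Charges are IAO charges and bond orders are Wiberg bond orders in the IAO basis, at B3LYP-D3(BJ)/def2-SVP. The group sits on N4. The bond to ask about now is H9-N4: how far has it come, against the breaking H9-C9, in each member? In the computed structures, at the transition state of the trifluoromethyl member, H9-C9 and H9-N4 are about equally far along, and at the transition state of the propyl member, H9-C9 and H9-N4 are about equally far along. Where on the path does the saddle point lie? The transition state is central in both members. What of the overall progress of the two bonds, the charge on C9 and the evenness of the change? The two members are about the same in the mean share of their change in bond order that the two forming and breaking bonds have made, the charge on C9 and the synchronicity, all at the transition state.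

The atom carrying the group still has to be checked. What charge does N4 hold at the saddle point? The charge on N4 at the transition state of the propyl member, -0.29 e, is more positive than that at the transition state of the trifluoromethyl member, -0.35 e. And the hydrogen in transit? The calculation shows H9 with a charge of 0.23 e at the transition state of the trifluoromethyl member, beside H9 with a charge of 0.21 e at the transition state of the propyl member.

Where does each step end? The reaction energy in electronic energy between the reactant and the product, each at its lowest located minimum at ωB97M-V/def2-TZVP//B3LYP-D3(BJ)/def2-SVP in the gas phase for the propyl member, 2.7 kcal/mol, and that for the trifluoromethyl member, 3.1 kcal/mol, are about the same. One check remains: what do the barriers look like at the level of the geometries themselves? The barrier in electronic energy above the reactant at its lowest located minimum at B3LYP-D3(BJ)/def2-SVP in the gas phase for the propyl member, 23.6 kcal/mol, and that for the trifluoromethyl member, 24.5 kcal/mol, are about the same.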